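The bonds to make in `COC/[C:2](C)=[S+:5]/[O-:8].FC(F)(F)[C:4]#[CH:6]>>COC[C@:2]1(C)[S:5][O:8][C:4](C(F)(F)F)=[CH:6]1` are C2-C6 and O8-C4. C2-S5 drops to a single bond, and C6-C4 drops to a double bond. As drawn, from left to right, this step is a 1,3-dipolar cycloaddition of a sulfine (a thiocarbonyl oxide) to an alkyne.

Look at what each partner brings. In the sulfine, C2 carries a methyl group and a methoxymethyl group and is doubly bonded to S5, which has a formal positive charge and bears O8, with a formal negative charge. The alkyne has the trifluoromethyl group on C4 and a hydrogen on C6. The product `COC[C@@:2]1(C)[CH:6]=[C:4](C(F)(F)F)[O:8][S:5]1` has a five-membered ring made of C2, S5, O8, C4 and C6. At the saddle point, the reacting atoms form a ring of five atoms.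

Three questions stand before anyone plans around this step. How high is the barrier? What does the whole step release? And how far do those numbers differ from one level of theory to the next?

The saddle point and the minima on both sides were optimised at B3LYP-D3(BJ)/def2-SVP in the gas phase, and every other level here is a single point on those structures. Unless something else is named, an energy here is an electronic energy at B3LYP-D3(BJ)/def2-SVP in the gas phase, and a barrier is counted from the separated molecules. For the height of the climb, the calculation gives a 12.0 kcal/mol barrier in electronic energy above the separated molecules at B3LYP-D3(BJ)/def2-SVP in the gas phase. The whole step comes out at a -65.3 kcal/mol reaction energy in electronic energy between the separate, relaxed molecules of the two sides at B3LYP-D3(BJ)/def2-SVP in the gas phase.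

Start with the basis set, keeping the functional. That single point gives an 11.9 kcal/mol barrier in electronic energy above the separated molecules at B3LYP-D3(BJ)/6-31G(d)//B3LYP-D3(BJ)/def2-SVP in the gas phase. Going from B3LYP-D3(BJ)/def2-SVP to B3LYP-D3(BJ)/6-31G(d)//B3LYP-D3(BJ)/def2-SVP, in electronic energy in the gas phase, moves the barrier, counted from the separated molecules, by 0.1 kcal/mol, which counts as about the same. For the whole step, the same single point gives a -63.7 kcal/mol reaction energy in electronic energy between the separate, relaxed molecules of the two sides at B3LYP-D3(BJ)/6-31G(d)//B3LYP-D3(BJ)/def2-SVP in the gas phase.

Next the basis set is again that of the optimisation, and another functional comes in. This single point gives an 11.3 kcal/mol barrier in electronic energy above the separated molecules at PBE0-D3(BJ)/def2-SVP//B3LYP-D3(BJ)/def2-SVP in the gas phase. Going from B3LYP-D3(BJ)/def2-SVP to PBE0-D3(BJ)/def2-SVP//B3LYP-D3(BJ)/def2-SVP, in electronic energy in the gas phase, moves the barrier, counted from the separated molecules, by 0.7 kcal/mol, which counts as about the same. For the whole step, this single point gives a -72.5 kcal/mol reaction energy in electronic energy between the separate, relaxed molecules of the two sides at PBE0-D3(BJ)/def2-SVP//B3LYP-D3(BJ)/def2-SVP in the gas phase. Outside that comparison, ωB97M-V/def2-TZVP, which benchmarks usually find more accurate, gives this step a barrier of 21.8 kcal/mol and a reaction energy of -54.1 kcal/mol on the same geometries.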